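`CS/[CH:4]=[CH:5]/[CH:8]=[CH2:6].N#Cc1cccc([CH:9]=[O:2])c1`

What does a methylthio group on C4 of a diene do to the barrier and the transition state of its ring closure with a cyanobenzaldehyde?

The methylthio member is drawn as `CS/[CH:4]=[CH:5]/[CH:8]=[CH2:6].N#Cc1cccc([CH:9]=[O:2])c1>>CS[C@@H:4]1[CH:5]=[CH:8][CH2:6][O:2][C@@H:9]1c1cccc(C#N)c1`, and the hydrogen member as `[CH2:4]=[CH:5][CH:8]=[CH2:6].N#Cc1cccc([CH:9]=[O:2])c1>>N#Cc1cccc([C@H:9]2[CH2:4][CH:5]=[CH:8][CH2:6][O:2]2)c1`. The diene `CS/[CH:4]=[CH:5]/[CH:8]=[CH2:6]` carries the sulfur group on C4, while the diene `[CH2:4]=[CH:5][CH:8]=[CH2:6]` has a plain methylene end there. Both dienes meet the same aldehyde, `N#Cc1cccc([CH:9]=[O:2])c1`, whose C9 bears the aryl ring with its cyano group. The varied group therefore sits directly on an atom that gains a bond. C4-C9 forms, and C6-O2 forms at the other end of the diene. In the drawn products C5-C8 rises to a double bond, C4-C5 and C8-C6 each drop to a single bond, and C9-O2 drops to a single bond. The products `CS[C@@H]1C=CCO[C@@H]1c1cccc(C#N)c1` and `N#Cc1cccc([C@H]2CC=CCO2)c1` are six-membered rings with one oxygen.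

The forecaster reasoned that the sulfur donor would raise the filled orbitals of the diene and should give some general activation. It reasoned that the donor would push nucleophilic character to the opposite terminus, C6, which should pair C6 with the carbonyl carbon C9. The forecaster judged the drawn pairing of C4 with C9 to be mismatched, and it thought the sulfur would give little help to the rate-determining bond. It also expected a penalty from the group beside the forming C4-C9 bond and a conformational cost in the diene. The forecaster concluded that the hydrogen member would have the lower barrier and that a definite gap would separate the two.

The level is ωB97M-V/def2-TZVP//B3LYP-D3(BJ)/def2-SVP in the gas phase, the energies are given in electronic energy and a barrier is counted from the separated molecules, unless something else is named. On the order of the two barriers, the blind forecast that the hydrogen member would have the lower barrier does not hold: the barrier in electronic energy above the separated molecules at ωB97M-V/def2-TZVP//B3LYP-D3(BJ)/def2-SVP in the gas phase for the hydrogen member, 24.3 kcal/mol, is higher than that for the methylthio member, 23.1 kcal/mol. The blind forecast of 2.0 kcal/mol for the gap by which the hydrogen member would lie below the other, both barriers taken in electronic energy above the separated molecules at ωB97M-V/def2-TZVP//B3LYP-D3(BJ)/def2-SVP in the gas phase, came out 3.2 kcal/mol too large. Set side by side in the calculation, the barrier in electronic energy above the separated molecules at ωB97M-V/def2-TZVP//B3LYP-D3(BJ)/def2-SVP in the gas phase of the methylthio member lies 1.2 kcal/mol below that of the hydrogen member.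

Now the transition states, where the bond orders are of Wiberg's kind, in the IAO basis, at B3LYP-D3(BJ)/def2-SVP. The group stands on C4, and the bond it touches is C4-C9. For this bond, the share of its change in bond order that C4-C9 has made at the transition state of the methylthio member, 33%, is smaller than that at the transition state of the hydrogen member, 44%. At the other end of the diene stands C6-O2, and here the share of its change in bond order that C6-O2 has made at the transition state of the hydrogen member, 41%, is smaller than that at the transition state of the methylthio member, 56%. Within each member, C4-C9 and C6-O2 are about equally far along at the transition state of the hydrogen member, and at the transition state of the methylthio member, C4-C9 is less advanced than C6-O2. Synchronicity puts a figure on this: the synchronicity at the transition state of the hydrogen member, 0.96, is larger than that at the transition state of the methylthio member, 0.74. For the position along the path, the mean share of their change in bond order that the two forming bonds have made at the transition state of the hydrogen member, 43%, and that at the transition state of the methylthio member, 44%, are about the same, and the transition state is central in both members.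

At the end of the step, the reaction energy in electronic energy between the separate, relaxed molecules of the two sides at ωB97M-V/def2-TZVP//B3LYP-D3(BJ)/def2-SVP in the gas phase for the hydrogen member, -25.6 kcal/mol, and that for the methylthio member, -24.7 kcal/mol, are about the same. Beside the barriers above stand those of the geometry calculation: the barrier in electronic energy above the separated molecules at B3LYP-D3(BJ)/def2-SVP in the gas phase for the methylthio member, 15.5 kcal/mol, is lower than that for the hydrogen member, 19.2 kcal/mol.

Which forming bond goes along with the barrier here?

In this pair the lower barrier in electronic energy above the separated molecules at ωB97M-V/def2-TZVP//B3LYP-D3(BJ)/def2-SVP in the gas phase goes with the larger share of its change in bond order that C6-O2 has made at the transition state.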